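Two structures, one step: `[H]/N=[C:2](\C)[CH2:4]/[C:3](O)=[CH:6]\C>>[H]/N=[C:2](\C)[C@H:6](C)[C:3](O)=[CH2:4]`.

The forecaster thought of a shift of carbon across an enol. I check that against the labels before going on. In the reactant, C2 is the imine carbon. It carries a methyl and the imine nitrogen, and it is bonded to C4. C4 is bonded to C3. C3 bears the hydroxyl and a double bond to C6, and C6 carries a methyl. In the product, C2 is bonded to C6 and C4 is a methylene end on a double bond to C3. So I commit to the list of changes. C2-C6 forms. C4-C2 breaks. C4-C3 rises to a double bond. C3-C6 drops to a single bond. That makes four bonds and four atoms: C2, C3, C4 and C6. The hydroxyl stays on C3, and the imine stays on C2. C6 becomes a stereocentre in the product as drawn.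

Now the forecaster's road to its guesses, in order. The forecaster pictured a four-center arrangement with C2 bridging C4 and C6. It reasoned that a migration with retention at the moving carbon was electronically disfavored. It thought the imine nitrogen could accept some electron density. That should soften the penalty and leave it in place. The forecaster expected a high barrier for the step. The forecaster reasoned that the breaking and forming bonds were equivalent in nature. It expected a central transition state from that, with both partial bonds stretched. It guessed the breaking bond somewhat shorter than the forming one, since the methyl on C6 would leave the allylic fragment slightly unsymmetrical.

I leave the forecast there and open the calculation. I start at the top of the path. The saddle point has a single imaginary frequency of 918i cm-1. The path runs in one stage. Of the stretching of the two forming and breaking bonds in the imaginary mode, C4-C2 makes up 56%.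

I take one bond at a time. The bond that breaks comes up now. I begin with a C4-C2 distance of 1.52 Å at the reactant end of the path. Then comes a C4-C2 distance of 2.11 Å at the transition state. The forecast of 2.15 Å for C4-C2 was 0.04 Å too long, which counts as a hit.

Now the bond that forms. The optimised structure has a C2-C6 distance of 2.16 Å. The forecast of 2.25 Å for C2-C6 was 0.09 Å too long, which counts as a hit. The path closes on a C2-C6 distance of 1.53 Å at the product end of the path. Side by side, C2-C6 at the transition state, 2.16 Å, is longer than C4-C2, 2.11 Å.

Distances are done, and I turn to electrons. The bond orders are of Wiberg's kind, in the IAO basis and the charges are IAO charges, at B3LYP-D3(BJ)/def2-SVP. Charges now, each atom beside itself. For the end that the moving carbon leaves, I read C4 with a charge of -0.28 e at the reactant end of the path and C4 with a charge of -0.46 e at the transition state. For the moving carbon itself, I read C2 with a charge of 0.20 e at the reactant end of the path and C2 with a charge of 0.26 e at the transition state. For the end it reaches, I read C6 with a charge of -0.19 e at the reactant end of the path and C6 with a charge of -0.24 e at the transition state.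

Now the bond orders. The saddle point shows a C2-C6 bond order of 0.34 and a C4-C2 bond order of 0.37. The other two changing bonds show a C4-C3 bond order of 1.23 and a C3-C6 bond order of 1.21. How far has each bond come? C2-C6 stands at 34% of its change in bond order, and C4-C2 stands at 63% of its change in bond order. C4-C2 is further along than C2-C6 at the transition state. The two forming and breaking bonds have made 49% of their change in bond order on average at the transition state. The blind forecast that the transition state would be central holds: this is a central transition state.

Energies last. Energies are given in electronic energy at M06-2X/def2-TZVP//B3LYP-D3(BJ)/def2-SVP in the gas phase, unless something else is named, and a barrier is counted from the minimum at the reactant end of the path. The step has a reaction energy of -1.5 kcal/mol in electronic energy between the minima at the two ends of the path at M06-2X/def2-TZVP//B3LYP-D3(BJ)/def2-SVP in the gas phase. How high is the climb? Keeping the structures of the saddle point and of the minima on both sides as B3LYP-D3(BJ)/def2-SVP gave them, the barrier in electronic energy above the minimum at the reactant end of the path in the gas phase is 77.8 kcal/mol at B3LYP-D3(BJ)/def2-SVP, 81.9 kcal/mol at ωB97M-V/def2-TZVP and 80.5 kcal/mol at M06-2X/def2-TZVP. The blind forecast of 45.0 kcal/mol for the barrier in electronic energy above the minimum at the reactant end of the path at M06-2X/def2-TZVP//B3LYP-D3(BJ)/def2-SVP in the gas phase was 35.5 kcal/mol too low.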